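Student: How high is the barrier for this ring ketone to lose carbon monoxide, and how far does that number differ from one level of theory to another?

Tutor: Look at what has to change in `C[C:1]1=[C:5](c2cccc([N+](=O)[O-])c2)[CH2:3][C:7](=[O:4])[CH2:6]1>>C[C:1]([C:5](c1cccc([N+](=O)[O-])c1)=[CH2:3])=[CH2:6].[C-:7]#[O+:4]`: C3-C7 and C6-C7 break. No bond forms between atoms that were apart. C3-C5 rises to a double bond, C1-C6 rises to a double bond, C7-O4 rises to a triple bond, and C5-C1 drops to a single bond. The drawn ring has five members: C1, C5, C3, C7 and C6. C7 carries O4, C1 carries a methyl group, and C5 carries a phenyl ring with a nitro group in the meta position. C7 and O4 leave as carbon monoxide, and what remains of the ring opens into a chain with C3 and C6 as methylene ends. As drawn, from left to right, this step is a cheletropic loss of carbon monoxide from a cyclic ketone to a diene.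

Two questions are open. How high is the saddle point above the ketone? And what does each level make of that climb?

The saddle point and the minima on both sides were optimised at B3LYP-D3(BJ)/def2-SVP, and each of the remaining levels is a single point on those structures. Energies are given in electronic energy at B3LYP-D3(BJ)/def2-SVP in the gas phase, unless something else is named, and a barrier is counted from the reactant at its lowest located minimum. For the climb from the ketone, the calculation gives a 56.0 kcal/mol barrier in electronic energy above the reactant at its lowest located minimum at B3LYP-D3(BJ)/def2-SVP in the gas phase. The step as a whole stands at a reaction energy in electronic energy between the separate, relaxed molecules of the two sides at B3LYP-D3(BJ)/def2-SVP in the gas phase that comes to 32.7 kcal/mol.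

What happens when the dispersion term is taken out of the energy? The result is a 57.7 kcal/mol barrier in electronic energy above the reactant at its lowest located minimum at B3LYP/def2-SVP//B3LYP-D3(BJ)/def2-SVP in the gas phase. The step as a whole then comes out with a reaction energy in electronic energy between the separate, relaxed molecules of the two sides at B3LYP/def2-SVP//B3LYP-D3(BJ)/def2-SVP in the gas phase that comes to 29.7 kcal/mol. At B3LYP-D3(BJ)/def2-SVP, in electronic energy, the D3(BJ) dispersion term lowers the barrier, counted from the reactant at its lowest located minimum, by 1.7 kcal/mol.

Next, put the dispersion term back and change the basis set. What does the barrier come to? On those same geometries, the calculation yields a 52.3 kcal/mol barrier in electronic energy above the reactant at its lowest located minimum at B3LYP-D3(BJ)/def2-TZVP//B3LYP-D3(BJ)/def2-SVP in the gas phase. The two sides are then separated by a reaction energy in electronic energy between the separate, relaxed molecules of the two sides at B3LYP-D3(BJ)/def2-TZVP//B3LYP-D3(BJ)/def2-SVP in the gas phase that comes to 26.0 kcal/mol. Going from B3LYP-D3(BJ)/def2-SVP to B3LYP-D3(BJ)/def2-TZVP//B3LYP-D3(BJ)/def2-SVP, in electronic energy in the gas phase, lowers the barrier, counted from the reactant at its lowest located minimum, by 3.7 kcal/mol.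

Two further levels remain, with other functionals on that same basis set. The first, M06-2X/def2-TZVP, yields a 55.5 kcal/mol barrier in electronic energy above the reactant at its lowest located minimum at M06-2X/def2-TZVP//B3LYP-D3(BJ)/def2-SVP in the gas phase. For the two sides, the calculation arrives at a reaction energy in electronic energy between the separate, relaxed molecules of the two sides at M06-2X/def2-TZVP//B3LYP-D3(BJ)/def2-SVP in the gas phase that comes to 25.4 kcal/mol. Going from B3LYP-D3(BJ)/def2-SVP to M06-2X/def2-TZVP//B3LYP-D3(BJ)/def2-SVP, in electronic energy in the gas phase, moves the barrier, counted from the reactant at its lowest located minimum, by 0.5 kcal/mol, which counts as about the same.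

The second, ωB97M-V/def2-TZVP, comes to a 57.5 kcal/mol barrier in electronic energy above the reactant at its lowest located minimum at ωB97M-V/def2-TZVP//B3LYP-D3(BJ)/def2-SVP in the gas phase. The two sides stand at a reaction energy in electronic energy between the separate, relaxed molecules of the two sides at ωB97M-V/def2-TZVP//B3LYP-D3(BJ)/def2-SVP in the gas phase that comes to 26.6 kcal/mol. Going from B3LYP-D3(BJ)/def2-SVP to ωB97M-V/def2-TZVP//B3LYP-D3(BJ)/def2-SVP, in electronic energy in the gas phase, raises the barrier, counted from the reactant at its lowest located minimum, by 1.5 kcal/mol.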